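What would the sulfur of the sulfide do to the weak oxygen-oxygen bond of the peracid? That was the forecaster's first thought on seeing the reaction as drawn, `C[S:5]C.Fc1ccc([C:1](=[O:2])[O:6][OH:8])cc1>>C[S:5](C)=[O:8].Fc1ccc([C:1]([OH:2])=[O:6])cc1`.

As drawn, from left to right, this step is an oxidation of a sulfide or thiophene at sulfur by a peracid.

Partner A is `C[S:5]C`, which bears S5, and partner B is `[O:2]=[C:1]([O:6][OH:8])c1ccc(F)cc1`, which bears C1, O2, O6, O8 and H8. Reading the two sides, S5-O8 forms and H8-O2 forms, while O8-H8 breaks and O8-O6 breaks. On the left of the drawing, O6 links C1 to O8, and O2 is the carbonyl oxygen on C1. On the right, O8 is the oxygen on sulfur, O2 carries the former H8, and O6 is the carbonyl oxygen. The fluorinated ring stays on C1 throughout.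

What should happen at O8? The forecaster reasoned that S5 was a soft, strong nucleophile. It pictured S5 coming in along the axis of the O8-O6 bond. H8 should pass from O8 to O2 in the same motion, and that transfer should deliver the neutral acid.

Where should the transition state sit? The forecaster reasoned that a good nucleophile and a strongly exothermic exchange should place it early. S5-O8 was expected to be still long at that point. The forecaster assumed that the proton would trail the heavy atoms, and it thought that O8-H8 would be stretched only slightly.

How high should the climb be? The forecaster judged that the strength of the nucleophile should decide the barrier from the complex of the two partners.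

Now the calculation, and the saddle point itself. The optimised structure has a single imaginary frequency of 308i cm-1. S5-O8 makes up 53% of the stretching of the four forming and breaking bonds in the imaginary mode, and O8-O6 makes up 45% of the stretching of the four forming and breaking bonds in the imaginary mode. O8-H8 makes up 0% of the stretching of the four forming and breaking bonds in the imaginary mode.

How far apart do sulfur and oxygen stand there? The finished bond ends with an S5-O8 distance of 1.53 Å at the product end of the path, and the saddle point has an S5-O8 distance of 2.15 Å at the transition state. The forecast of 2.10 Å for S5-O8 came out 0.05 Å too short, which counts as a hit.

What of the hydrogen? The path starts with an O8-H8 distance of 1.00 Å at the reactant end of the path, and the saddle point has an O8-H8 distance of 1.00 Å at the transition state. For that distance, the forecast of 1.03 Å for O8-H8 came out 0.03 Å too long, which counts as a hit. Its new partner stands off as well: O8-H8 at the transition state, 1.00 Å, is shorter than H8-O2, 1.68 Å.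

And the peroxide link? Its two ends of the story are an O8-O6 distance of 1.42 Å at the reactant end of the path and an O8-O6 distance of 1.82 Å at the transition state.

How far has each bond come at the saddle point? For that question, charges are IAO charges and bond orders are Wiberg bond orders in the IAO basis, at B3LYP-D3(BJ)/def2-SVP. The bond order of H8-O2 at the transition state, 0.13, is smaller than that of S5-O8, 0.44, and the bond order of O8-O6 at the transition state, 0.51, is smaller than that of O8-H8, 0.73. S5-O8 has made 38% of its change in bond order at the transition state, and O8-O6 has made 47% of its change in bond order. H8-O2 has made 15% of its change in bond order, and O8-H8 has made 5% of its change in bond order. On average the four forming and breaking bonds stand at 26% of their change in bond order. The blind forecast that the transition state would be early holds: the transition state is early. Along the path the bonds change in one stage, and along the path H8-O2 and O8-H8 change together.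

What happens around the acyl carbon in the meantime? At the saddle point, C1 shows a bond order of 1.29 for O6-C1 at the transition state and a bond order of 1.57 for C1-O2.

Where does the charge go? S5 starts with a charge of 0.12 e on S5 at the reactant end of the path and arrives at a charge of 0.43 e on S5 at the transition state. O6 starts with a charge of -0.16 e on O6 at the reactant end of the path and arrives at a charge of -0.35 e on O6 at the transition state.

Which pair of frontier orbitals lies closer? Partner A has the HOMO of partner A at -5.9 eV at B3LYP-D3(BJ)/def2-SVP, and partner B has the LUMO of partner B at -1.9 eV at B3LYP-D3(BJ)/def2-SVP. The gap from the HOMO of partner B to the LUMO of partner A at B3LYP-D3(BJ)/def2-SVP, 8.7 eV, is larger than the gap from the HOMO of partner A to the LUMO of partner B at B3LYP-D3(BJ)/def2-SVP, 3.9 eV.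

What does all this cost? Energies enter here, and unless something else is named, an energy here is an electronic energy at ωB97M-V/def2-TZVP on geometries from B3LYP-D3(BJ)/def2-SVP in the gas phase, and a barrier is counted from the complex of the two partners. Reaching the saddle point means distorting both partners while they interact. The 0.6 kcal/mol of electronic energy to distort partner A, the 25.3 kcal/mol of electronic energy to distort partner B and the electronic interaction energy of -22.5 kcal/mol between them add up to the barrier of 3.4 kcal/mol in electronic energy above the separated molecules at B3LYP-D3(BJ)/def2-SVP in the gas phase.

Two figures remain, one for the whole step and one for its climb. The calculation gives a -55.9 kcal/mol reaction energy in electronic energy between the minima at the two ends of the path at ωB97M-V/def2-TZVP//B3LYP-D3(BJ)/def2-SVP in the gas phase. Last comes an 18.8 kcal/mol barrier in electronic energy above the complex of the two partners at ωB97M-V/def2-TZVP//B3LYP-D3(BJ)/def2-SVP in the gas phase. The blind forecast of 11.0 kcal/mol for the barrier in electronic energy above the complex of the two partners at ωB97M-V/def2-TZVP//B3LYP-D3(BJ)/def2-SVP in the gas phase came out 7.8 kcal/mol too low.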